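I look at the bonds in `O=C1CC/[N+:1](=[CH:9]/C2CC2)[N-:6]1.C[N:7]=[CH2:4]>>C[N:7]1[N:6]2C(=O)CC[N:1]2[C@@H:9](C2CC2)[CH2:4]1`. C9-C4 has to form. N6-N7 has to form. C9-N1 drops to a single bond, and C4-N7 drops to a single bond. C9 carries a three-membered carbon ring and one hydrogen. N1 bears the formal plus charge, N6 bears the formal minus charge, and N6 is bonded to the carbonyl carbon. The molecule with the carbonyl group is drawn as a five-membered ring. In the other molecule, N7 carries a methyl group and C4 is a methylene end. So C9 and N6 are the ends that bind C4 and N7, and a new ring closes through N1, C9, C4, N7 and N6.

As drawn, from left to right, this step is a 1,3-dipolar cycloaddition of an azomethine imine to an imine. This way round is one of two ways in which these two partners could add; calculation alone does not settle which way such partners take in an experiment.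

I want the barrier of this step. The saddle point and the minima on both sides were optimised at B3LYP-D3(BJ)/def2-SVP, and the transition state is exo. Every other level here is a single point on those geometries. How high is the barrier at each level? What does the reaction energy come to at each? Which way, and by how much, does each single point shift the barrier?

Before any number I fix my terms: the level is B3LYP-D3(BJ)/def2-SVP in the gas phase, the energies are given in electronic energy and a barrier is counted from the separated molecules, unless something else is named. My starting point is a barrier of 14.2 kcal/mol at B3LYP-D3(BJ)/def2-SVP in the gas phase, in electronic energy, above the separated molecules. The first single point gives a barrier of 17.9 kcal/mol at M06-2X/6-311+G(d,p)//B3LYP-D3(BJ)/def2-SVP in the gas phase, in electronic energy, above the separated molecules. The next one comes to a barrier of 20.6 kcal/mol at M06-2X/def2-TZVP//B3LYP-D3(BJ)/def2-SVP in the gas phase, in electronic energy, above the separated molecules. The last one gives a barrier of 18.6 kcal/mol at ωB97M-V/def2-TZVP//B3LYP-D3(BJ)/def2-SVP in the gas phase, in electronic energy, above the separated molecules.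

Now the product end of the step. I start again from the geometry's own level, with a reaction energy of -12.3 kcal/mol at B3LYP-D3(BJ)/def2-SVP in the gas phase, in electronic energy, between the separate, relaxed molecules of the two sides. The first single point has a reaction energy of -13.5 kcal/mol at M06-2X/6-311+G(d,p)//B3LYP-D3(BJ)/def2-SVP in the gas phase, in electronic energy, between the separate, relaxed molecules of the two sides. The next one has a reaction energy of -11.7 kcal/mol at M06-2X/def2-TZVP//B3LYP-D3(BJ)/def2-SVP in the gas phase, in electronic energy, between the separate, relaxed molecules of the two sides. The last one has a reaction energy of -14.8 kcal/mol at ωB97M-V/def2-TZVP//B3LYP-D3(BJ)/def2-SVP in the gas phase, in electronic energy, between the separate, relaxed molecules of the two sides.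

Back to the barrier, and I take the single points in the same order. To begin with, going from B3LYP-D3(BJ)/def2-SVP to M06-2X/6-311+G(d,p)//B3LYP-D3(BJ)/def2-SVP, in electronic energy in the gas phase, raises the barrier, counted from the separated molecules, by 3.7 kcal/mol. Next, going from B3LYP-D3(BJ)/def2-SVP to M06-2X/def2-TZVP//B3LYP-D3(BJ)/def2-SVP, in electronic energy in the gas phase, raises the barrier, counted from the separated molecules, by 6.4 kcal/mol. Finally, going from B3LYP-D3(BJ)/def2-SVP to ωB97M-V/def2-TZVP//B3LYP-D3(BJ)/def2-SVP, in electronic energy in the gas phase, raises the barrier, counted from the separated molecules, by 4.4 kcal/mol.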